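The step as drawn: `Fc1ccc([C:2]#[N+:3][CH2-:9])cc1.C=[C:8]=[CH2:6]>>C=[C:8]1[CH2:9][N:3]=[C:2](c2ccc(F)cc2)[CH2:6]1`. As drawn, from left to right, this step is a 1,3-dipolar cycloaddition of a nitrile ylide to an alkene. Two bonds have to be made, C2-C6 and C9-C8, and the drawing has none that breaks; C6-C8 drops to a single bond. In the nitrile ylide, C2 is triply bound to N3, which bears the formal positive charge, and N3 is singly bound to C9, a methylene carbon with the formal negative charge. C2 also carries a phenyl ring with fluorine para to it, and it has no hydrogen. The other partner is allene, three carbons joined by two double bonds: C8 stands in the middle and has no hydrogen, and C6 is one of its two methylene ends. The new bonds tie the two ends of the ylide, C2 and C9, to C6 and C8, two neighbouring carbons of the allene. The product has a five-membered ring of C2, N3, C9, C8 and C6, with no formal charge on any atom. In it N3 is doubly bound to C2, C6 and C9 are ring methylene carbons, and C8 bears an exocyclic methylene group. A barrier is counted from the separated molecules; the barriers told here are electronic energies, all at B3LYP-D3(BJ)/def2-SVP; a solvent model enters by single points alone, on the geometries optimised in the gas phase. For this step the calculation gives a barrier of 6.5 kcal/mol in the gas phase and of 7.2 kcal/mol in a conductor-like polarizable continuum model of toluene: the change of medium shifts the barrier by +0.7 kcal/mol. Looking at all 166 counted steps of this class, the same change of medium shifts the barrier by +1.0 kcal/mol in the median, and by +0.5 kcal/mol to +1.5 kcal/mol in eight of ten; this step belongs to those counted and lies within that span. As for a further step of this class, add 1.0 kcal/mol to the value in the gas phase, and the result estimates that step's barrier in the conductor-like model of toluene, plus or minus 0.5 kcal/mol, the farthest that the span runs from its median; the margin tells how well the one medium's barrier can stand in for the other's, nothing on the continuum model's accuracy. On the present step 6.5 kcal/mol plus 1.0 kcal/mol comes out at 7.5 kcal/mol; in the conductor-like model of toluene the calculation finds 7.2 kcal/mol, and that leaves 0.3 kcal/mol, inside the margin; without the 1.0 kcal/mol of the rule the gap is 0.7 kcal/mol.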